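The question is how high the barrier of the step below is, how long the two forming bonds are at the transition state, and where on the path that transition state stands. The forecaster could see the structures, the bonds that change, the level, the medium and what was asked; it could see no number of the calculation.

The reaction as drawn is `CC(=O)[C:5](C)=[N+:4]=[N-:9].C[C:6]#[C:1]c1ccccn1>>CC(=O)[C@@:5]1(C)[N:4]=[N:9][C:1](c2ccccn2)=[C:6]1C`. The step drawn here, read from left to right, is a 1,3-dipolar cycloaddition of a diazo compound to an alkyne. Partner A is `CC(=O)[C:5](C)=[N+:4]=[N-:9]`, which bears N4, C5 and N9, and partner B is `C[C:6]#[C:1]c1ccccn1`, which bears C1 and C6.

Reading the drawing, C5 carries the acetyl group and a methyl group, and it is joined to N4, which is joined in turn to the terminal N9. C1 carries the pyridine ring, C6 carries a methyl group, and the triple bond links C1 and C6. The new bonds are C5-C6 and N9-C1: two bonds form, and C5, N4, N9, C1 and C6 close a five-membered ring. C5-N4 drops to a single bond. In the ring as drawn, C1 and C6 share a double bond, and C5 still bears both the acetyl group and its methyl group.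

The forecaster reasoned that C5 would be the nucleophilic end of the dipole and that the pyridine ring on C1 would make C6 the electron-poorer end of the triple bond. The forecaster expected N9 to approach C1 more slowly. The forecaster thought the methyl groups on C5 and C6 would lengthen the forming C5-C6 bond somewhat. The forecaster reasoned that the acetyl group on C5 would draw density from the dipole carbon and raise the barrier. It also thought an internal alkyne would be a sluggish partner, with both ends substituted and a linear geometry that would have to bend. The forecaster then guessed one figure for the barrier above the complex of the partners and one length for each forming bond. The forecaster pictured a transition state central on the path, with both bonds short of their final lengths and the ring closure under way.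

Now the calculation. The path has a single stage. The transition state is s-trans: the oxygen of the non-reacting carbonyl group on C5 lies on the side of its bond to C5 away from the double bond C5-N4.

The carbon-carbon contact in the optimised structure comes to a C5-C6 distance of 2.21 Å at the transition state. The forecast of 2.22 Å for C5-C6 proved 0.01 Å too long, which counts as a hit. The same structure has an N9-C1 distance of 2.25 Å. The forecast of 2.52 Å for N9-C1 proved 0.27 Å too long. The closed ring has a C5-C6 distance of 1.51 Å at the product end of the path and an N9-C1 distance of 1.43 Å.

Energies come next. What follows is electronic energy at ωB97M-V/def2-TZVP on geometries from B3LYP-D3(BJ)/def2-SVP in the gas phase, with each barrier counted from the complex of the two partners, wherever nothing else is named. Across the whole step the calculation has a -40.0 kcal/mol reaction energy at ωB97M-V/def2-TZVP//B3LYP-D3(BJ)/def2-SVP in the gas phase, in electronic energy, between the minima at the two ends of the path. Of the two orbital pairings, the gap from the HOMO of partner A to the LUMO of partner B at B3LYP-D3(BJ)/def2-SVP, 5.3 eV, is larger than the gap from the HOMO of partner B to the LUMO of partner A at B3LYP-D3(BJ)/def2-SVP, 4.6 eV. The cost of reshaping the two molecules is the next item: the electronic distortion energy of partner B at B3LYP-D3(BJ)/def2-SVP in the gas phase, 13.0 kcal/mol, is smaller than that of partner A, 21.3 kcal/mol. The 21.3 kcal/mol of electronic energy to distort partner A, the 13.0 kcal/mol of electronic energy to distort partner B and the electronic interaction energy of -21.1 kcal/mol between them add up to the barrier of 13.2 kcal/mol in electronic energy above the separated molecules at B3LYP-D3(BJ)/def2-SVP in the gas phase. The height that the question asks for comes out as a 25.9 kcal/mol barrier at ωB97M-V/def2-TZVP//B3LYP-D3(BJ)/def2-SVP in the gas phase, in electronic energy, above the complex of the two partners. The blind forecast of 21.5 kcal/mol for the barrier in electronic energy above the complex of the two partners at ωB97M-V/def2-TZVP//B3LYP-D3(BJ)/def2-SVP in the gas phase proved 4.4 kcal/mol too low.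

How far along the path does the transition state stand? By bond order is meant the Wiberg bond order in the IAO basis, by charge the IAO charge, at B3LYP-D3(BJ)/def2-SVP. The forming bonds show a C5-C6 bond order of 0.32 at the transition state and an N9-C1 bond order of 0.28. Among the bonds present from the start, the calculation has a C5-N4 bond order of 1.22, a C6-C1 bond order of 2.39 and an N4-N9 bond order of 2.28. Charge moves between the molecules as well: partner A has given up 0.08 e of charge at the transition state, and partner B has taken up 0.08 e of charge at the transition state. C5-C6 has covered 33% of the way to its product bond order at the transition state, and N9-C1 has covered 25% of the way to its product bond order. The two forming bonds have made 29% of their change in bond order on average. The blind forecast that the transition state would be central does not hold: the transition state is early.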